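`O=[C:1]1CC[CH2:4][NH:12]1>>[H]/[N:12]=[CH:4]/CC[CH:1]=O` is the first reaction, and `[N:14]#[C:8][CH2:7][NH:9][CH:10]=[O:6]>>[H]/[N:9]=[CH:10]/[O:6][N:14]=[C:8]=[CH2:7]` is the second reaction.

How do the barriers of the lactam ring opening and the cyanomethyl formamide rearrangement stand to each other, in electronic energy and in free energy?

The first reaction starts from a lactam, `O=[C:1]1CC[CH2:4][NH:12]1`. Its ring has five atoms: the carbonyl carbon C1, two unlabelled methylene carbons, the methylene carbon C4 and the nitrogen N12. N12 is bound to both C1 and C4 and carries one hydrogen of its own, and the link from C1 to N12 is the amide bond of the molecule. C4 bears two hydrogens, and the one that moves is called H4. Nothing else hangs on the ring apart from the carbonyl oxygen on C1.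

Four bonds change in the lactam. C1-N12 breaks, and with it the ring opens. C4-H4 breaks and C1-H4 forms, which carries H4 across the nitrogen from one ring carbon to the other. C4-N12 rises to a double bond. At the transition state the reacting atoms C1, H4, C4 and N12 form a ring of four atoms.

The product is an open chain, `[H]/[N:12]=[CH:4]/CC[CH:1]=O`. One end is an aldehyde group: C1 still bears its oxygen and now bears the former H4 as well. The other end is an imine group: C4 has one hydrogen left and a double bond to N12, and N12 still has its own hydrogen. Two methylene carbons lie between the ends. The amide and the ring of the start are gone, and the aldehyde and the imine are new.

The second reaction starts from an open chain, `[N:14]#[C:8][CH2:7][NH:9][CH:10]=[O:6]`, a formamide with a cyanomethyl group on its nitrogen. Read from one end, N14 is triple-bonded to C8, C8 is bound to the methylene carbon C7, and C7 is bound to the nitrogen N9. N9 carries one hydrogen and is bound to the formyl carbon C10, and C10 carries one hydrogen and a double bond to the oxygen O6. The drawing shows no ring.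

Six bonds change here, and two of them form or break. O6-N14 forms, joining the oxygen of the formyl group to the nitrogen of the cyano group. N9-C7 breaks, parting the cyanomethyl group from the amide nitrogen. The four others change their order along the chain: C8-N14 drops to a double bond, C7-C8 rises to a double bond, C10-N9 rises to a double bond and O6-C10 drops to a single bond. At the transition state the reacting atoms O6, N14, C8, C7, N9 and C10 form a ring of six atoms.

The product is again a single chain, `[H]/[N:9]=[CH:10]/[O:6][N:14]=[C:8]=[CH2:7]`. N9 and C10 now make up an imine group, each with its hydrogen. O6 is a bridge with single bonds to C10 and N14. N14 has a double bond to C8, and C8 has a double bond to C7, a methylene end. The cyano group and the formyl group of the start are gone, and the link between nitrogen and oxygen is new. All four hydrogens stay on the atoms that carried them in the reactant.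

Side by side, the two drawings share several things. Each reactant has six heavy atoms, with carbon, nitrogen and oxygen among them. Each step loses a carbon-nitrogen single bond and ends with an imine group that has a hydrogen on its nitrogen. They part elsewhere. The lactam starts as a ring and ends open, while the formamide is an open chain on both sides of its arrow. The lactam has one nitrogen and seven hydrogens, the formamide two nitrogens and four hydrogens. In the lactam the oxygen keeps its one neighbour throughout, and in the formamide it takes on a new neighbour. The ring of reacting atoms has four members in the lactam and six in the formamide, and a hydrogen is one of the four.

Across the pair, one or more of the bonds that form or break in the first reaction end at a hydrogen atom, in the second reaction none does; both start from one molecule and end as one; the two are paired because their electronic barriers lie within 5.0 kcal/mol, their heavy atoms within three, they share no molecule and are not of one class.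

The level is ωB97M-V/def2-TZVP on geometries from B3LYP-D3(BJ)/def2-SVP in the gas phase throughout; each barrier is counted from the minimum at the reactant end of the path. Zero-point and thermal terms come from a frequency calculation at B3LYP-D3(BJ)/def2-SVP, at 298.15 K.

The barrier of the first reaction, kind by kind, in kcal/mol: 95.0 (electronic energy), 90.0 (with zero-point energy), 90.0 (enthalpy), 90.2 (free energy, harmonic, 1 atm), 90.2 (free energy, low modes after Grimme, 1 M).

The second reaction's barrier in kcal/mol: electronic energy 96.0; with zero-point energy 92.6; enthalpy 92.5; free energy (harmonic, 1 atm) 93.2; free energy (low modes after Grimme, 1 M) 92.9.

Each drawing has a single molecule on its left side and a single molecule on its right. Moving the standard state from 1 atm to 1 M leaves both free-energy barriers as they are: in each reaction one species goes in and one saddle point comes out. What is left of the last step once the standard state is set aside, 0.0 in the first reaction and -0.3 kcal/mol in the second, is the low modes' treatment after Grimme.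

In electronic energy the two barriers lie within 1.0 kcal/mol of each other; in free energy (low modes after Grimme, 1 M) the second reaction's is the higher by 2.7 kcal/mol.

Step by step, the first reaction's barrier less the second's changes by -1.6 with zero-point energy, by +0.1 on the way to enthalpy, by -0.5 on the way to free energy and by +0.3 kcal/mol in the last step: together -1.7 kcal/mol, from -1.0 kcal/mol in electronic energy to -2.7 kcal/mol in free energy (low modes after Grimme, 1 M); a plus raises the first reaction's barrier against the second's.

Of the four steps zero-point energy moves the gap most; among pairs of this kind (a hydrogen at the changing bonds in one reaction alone; both from one molecule to one) drawn as this one is, computed alike, in which one step leads at all, it is that step in 74 of every 100.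

Zero-point energy shifts the first reaction's barrier by -5.0 and the second reaction's by -3.4 kcal/mol; 1.6 kcal/mol lies between the two steps, and the lower one is the first reaction's.

C4-H4 sits in the ring of the lactam, on the carbon bound to N12.

Above 2,500 cm-1 the first reaction has seven modes in the reactant and six at the saddle point, the second four and four; in both the first count equals the number of bonds to hydrogen atoms; the first reaction has one such mode fewer at its saddle point and one bond to hydrogen that breaks, C4-H4; the second reaction has none fewer and none that breaks.

Both drawings carry their hydrogens on carbon and nitrogen, and with the stretches of those bonds held apart from everything else, the first reaction's zero-point step has -4.3 from the modes above 2,500 cm-1 and -0.7 kcal/mol from all other modes together, the second's +0.1 and -3.5 kcal/mol: the part of the modes above 2,500 cm-1 is the lower in the first reaction, by 4.4 kcal/mol.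

Of the two reactions drawn, the lactam opening is the one that carries a hydrogen from carbon to carbon, and the zero-point step is the lower where a hydrogen is among the atoms whose bonds form or break, as in 79 of 100 pairs of this kind; here every pair of the kind is counted, whichever step leads, and only the two zero-point steps are compared.

In the first reaction one stretch of a bond to hydrogen, a mode above 2,500 cm-1, is there in the reactant and not at the saddle point: that of the bond that breaks; its zero-point energy comes off the barrier; all other modes together take back 2.8 kcal/mol of the 4.4 kcal/mol that the modes above 2,500 cm-1 put between the two zero-point steps.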